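The bonds to be made in `CC(=O)N[c:5]1o[cH:8][cH:4][cH:2]1.CC(=O)OC[CH:3]=[O:9]>>CC(=O)N[C@:5]12O[C@H:8]([CH:4]=[CH:2]1)[C@H:3](COC(C)=O)[O:9]2` are C8-C3 and C5-O9, and none is broken outright. In the first molecule, C5 and C8 are the two ring carbons joined to the ring oxygen, and C5 bears the amide nitrogen. In the second, C3 and O9 are the carbon and oxygen of the aldehyde group. C3-O9 drops to a single bond. C8-C4 drops to a single bond, C2-C5 as well, and C4-C2 rises to a double bond.

As drawn, from left to right, this step is a hetero-Diels-Alder reaction of a diene with a heterodienophile.

What has to be known before any energy can mean something? Where the structures came from. The saddle point and the minima on both sides were optimised at B3LYP-D3(BJ)/def2-SVP, and every other level named here is a single point on those geometries. At the saddle point the reacting atoms form a ring of six atoms, and the transition state is endo, with the acetoxymethyl group as reference.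

Three questions stay open. How high is the saddle point above the separated molecules? Where do the two sides lie relative to each other? How far do those numbers differ from level to level?

Energies are given in electronic energy at B3LYP-D3(BJ)/def2-SVP in the gas phase and a barrier is counted from the separated molecules, unless something else is named. The saddle point comes out with a barrier of 13.1 kcal/mol above the separated molecules, in electronic energy at B3LYP-D3(BJ)/def2-SVP in the gas phase. Between reactants and product stands a reaction energy of 0.7 kcal/mol between the separate, relaxed molecules of the two sides, in electronic energy at B3LYP-D3(BJ)/def2-SVP in the gas phase.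

How much of that rests on the dispersion term? Removing the term leaves B3LYP/def2-SVP. Here the calculation returns a barrier of 20.6 kcal/mol above the separated molecules, in electronic energy at B3LYP/def2-SVP//B3LYP-D3(BJ)/def2-SVP in the gas phase. At B3LYP-D3(BJ)/def2-SVP, in electronic energy, the D3(BJ) dispersion term lowers the barrier, counted from the separated molecules, by 7.5 kcal/mol. For the two sides, the same single point brings a reaction energy of 8.3 kcal/mol between the separate, relaxed molecules of the two sides, in electronic energy at B3LYP/def2-SVP//B3LYP-D3(BJ)/def2-SVP in the gas phase.

A sceptic next asks about the basis set. B3LYP-D3(BJ)/def2-TZVP keeps the functional of the geometry's level and changes the basis set alone. What does the saddle point cost now? This single point yields a barrier of 16.9 kcal/mol above the separated molecules, in electronic energy at B3LYP-D3(BJ)/def2-TZVP//B3LYP-D3(BJ)/def2-SVP in the gas phase. The two sides are separated by a reaction energy of 6.0 kcal/mol between the separate, relaxed molecules of the two sides, in electronic energy at B3LYP-D3(BJ)/def2-TZVP//B3LYP-D3(BJ)/def2-SVP in the gas phase. In electronic energy in the gas phase, the change from B3LYP-D3(BJ)/def2-SVP to B3LYP-D3(BJ)/def2-TZVP//B3LYP-D3(BJ)/def2-SVP raises the barrier, counted from the separated molecules, by 3.8 kcal/mol.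

One more question: what comes of changing functional and basis set alike? M06-2X/6-311+G(d,p) does both. For the saddle point it brings a barrier of 15.9 kcal/mol above the separated molecules, in electronic energy at M06-2X/6-311+G(d,p)//B3LYP-D3(BJ)/def2-SVP in the gas phase. For the two sides it brings a reaction energy of -2.5 kcal/mol between the separate, relaxed molecules of the two sides, in electronic energy at M06-2X/6-311+G(d,p)//B3LYP-D3(BJ)/def2-SVP in the gas phase. In electronic energy in the gas phase, the change from B3LYP-D3(BJ)/def2-SVP to M06-2X/6-311+G(d,p)//B3LYP-D3(BJ)/def2-SVP raises the barrier, counted from the separated molecules, by 2.8 kcal/mol.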